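How do the four ways of joining `C=C/C=C\Cl` and `C=CC(=O)NC` compare?

Let us begin with what the drawings show, before any calculation. In `Cl/[CH:7]=[CH:8]\[CH:3]=[CH2:5]` the carbon chain runs C7, C8, C3, C5; a chlorine sits on C7, and C5 is a bare methylene end. In `CNC(=O)[CH:4]=[CH2:9]` the amide group stands on C4, and C9 is a methylene end. Each path joins the two chain ends, C5 and C7, to the two alkene carbons, C4 and C9. Two new bonds form on every path, and the reacting atoms form a ring of six atoms at the transition state. In all four, C3-C8 rises to a double bond, C5-C3 and C8-C7 drop to a single bond, and C4-C9 drops to a single bond as well.

The fork lies in which ends meet. On the ortho paths C5-C9 and C7-C4 form, and the chlorine carbon ends up bonded to the amide carbon. On the meta paths C5-C4 and C7-C9 form, and C9 lies between the two substituted ring carbons. Within each pair the bonds are the same, and the two paths go by the names exo and endo. The exo ortho path leads to `CNC(=O)[C@H]1CCC=C[C@H]1Cl` and the endo ortho path to `CNC(=O)[C@@H]1CCC=C[C@H]1Cl`. The exo meta path leads to `CNC(=O)[C@@H]1CC=C[C@H](Cl)C1` and the endo meta path to `CNC(=O)[C@@H]1CC=C[C@@H](Cl)C1`.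

The forecaster reasoned that the chlorine on C7 would act as a weak donor and make C5 the most nucleophilic carbon of the chain. It reasoned that the amide group would leave C9 as the most electrophilic carbon of the alkene. The forecaster expected that joining C5 to C9 would be the better match, and that both meta paths would sit higher. The forecaster thought that the amide carbonyl would interact with the developing diene system on the endo paths and lower them relative to exo. The forecaster expected that the barriers would rise in the order endo ortho, exo ortho, endo meta, exo meta.

Barriers are counted from the separated molecules; unless something else is named they are given in electronic energy, in the gas phase, at ωB97M-V/def2-TZVP//B3LYP-D3(BJ)/def2-SVP. Now the calculation, on the order of the four paths: the blind forecast that the barriers would rise in the order the endo ortho path, the exo ortho path, the endo meta path and the exo meta path does not hold: in rising order of the barrier in electronic energy above the separated molecules at ωB97M-V/def2-TZVP//B3LYP-D3(BJ)/def2-SVP in the gas phase: the endo ortho path, 22.7 kcal/mol, and the endo meta path, 23.2 kcal/mol, about the same; the exo meta path, 25.5 kcal/mol, and the exo ortho path, 25.7 kcal/mol, about the same.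

Take the two endo paths on their own. The barrier in electronic energy above the separated molecules at ωB97M-V/def2-TZVP//B3LYP-D3(BJ)/def2-SVP in the gas phase of the endo ortho path and that of the endo meta path lie 0.5 kcal/mol apart, which counts as about the same. The endo ortho path and the endo meta path lie too close to name a winner.

Next, set each exo path beside the endo ortho path. The barrier in electronic energy above the separated molecules at ωB97M-V/def2-TZVP//B3LYP-D3(BJ)/def2-SVP in the gas phase of the exo ortho path lies 3.0 kcal/mol above that of the endo ortho path. The barrier in electronic energy above the separated molecules at ωB97M-V/def2-TZVP//B3LYP-D3(BJ)/def2-SVP in the gas phase of the exo meta path lies 2.8 kcal/mol above that of the endo ortho path.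

What do the transition states look like? Here we need one convention. The bond orders are of Wiberg's kind, in the IAO basis, at B3LYP-D3(BJ)/def2-SVP. The transition state is early in all four paths.

Start with the exo ortho path. C5-C9 at the transition state of the exo ortho path, 2.08 Å, is shorter than C7-C4, 2.48 Å. C5-C9 has covered 45% of the way to its product bond order at the transition state of the exo ortho path, and C7-C4 has covered 28% of the way to its product bond order. C5-C9 is further along than C7-C4 at the transition state of the exo ortho path.

The exo meta path makes the other pair of bonds. C5-C4 at the transition state of the exo meta path, 2.37 Å, is longer than C7-C9, 2.17 Å. C5-C4 has covered 31% of the way to its product bond order at the transition state of the exo meta path, and C7-C9 has covered 39% of the way to its product bond order.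

The endo meta path makes that same pair. C7-C9 at the transition state of the endo meta path, 2.14 Å, is shorter than C5-C4, 2.40 Å. C5-C4 has covered 29% of the way to its product bond order at the transition state of the endo meta path, and C7-C9 has covered 40% of the way to its product bond order.

The endo ortho path returns to the bonds we started with. C5-C9 at the transition state of the endo ortho path, 2.13 Å, is shorter than C7-C4, 2.38 Å. C5-C9 has covered 42% of the way to its product bond order at the transition state of the endo ortho path, and C7-C4 has covered 30% of the way to its product bond order.

A second set of barriers comes from the same optimised structures. The exo ortho path has a barrier on the exo ortho path of 18.1 kcal/mol in electronic energy above the separated molecules at B3LYP-D3(BJ)/def2-SVP in the gas phase. Beside it stands a barrier on the exo meta path of 18.3 kcal/mol in electronic energy above the separated molecules at B3LYP-D3(BJ)/def2-SVP in the gas phase. The endo meta path shows a barrier on the endo meta path of 16.0 kcal/mol in electronic energy above the separated molecules at B3LYP-D3(BJ)/def2-SVP in the gas phase. The endo ortho path comes to a barrier on the endo ortho path of 15.3 kcal/mol in electronic energy above the separated molecules at B3LYP-D3(BJ)/def2-SVP in the gas phase.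

Now the two sides of each reaction, with the ring closed and relaxed. The exo ortho path has a reaction energy on the exo ortho path of -47.6 kcal/mol in electronic energy between the separate, relaxed molecules of the two sides at ωB97M-V/def2-TZVP//B3LYP-D3(BJ)/def2-SVP in the gas phase. The exo meta path shows a reaction energy on the exo meta path of -46.9 kcal/mol in electronic energy between the separate, relaxed molecules of the two sides at ωB97M-V/def2-TZVP//B3LYP-D3(BJ)/def2-SVP in the gas phase. For the endo meta path the calculation has a reaction energy on the endo meta path of -49.0 kcal/mol in electronic energy between the separate, relaxed molecules of the two sides at ωB97M-V/def2-TZVP//B3LYP-D3(BJ)/def2-SVP in the gas phase. The endo ortho path comes to a reaction energy on the endo ortho path of -48.5 kcal/mol in electronic energy between the separate, relaxed molecules of the two sides at ωB97M-V/def2-TZVP//B3LYP-D3(BJ)/def2-SVP in the gas phase.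

Does the reaction energy go along with the barrier here?

Among the four paths, in every pair that differs in both, the lower barrier in electronic energy above the separated molecules at ωB97M-V/def2-TZVP//B3LYP-D3(BJ)/def2-SVP in the gas phase goes with the lower reaction energy between the separate, relaxed molecules of the two sides; in one further pair the barrier differs though the reaction energy does not.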